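The drawn step `COC/[CH:8]=[N+:4]1/CCC(=O)[N-:6]1.C[N:2]=[CH2:9]>>COC[C@@H:8]1[N:4]2CCC(=O)[N:6]2[CH2:9][N:2]1C` asks for two new bonds, C8-N2 and N6-C9. No bond breaks outright, but C8-N4 drops to a single bond, and N2-C9 drops to a single bond as well. The atoms C8 and N6 are the two ends of `COC/[CH:8]=[N+:4]1/CCC(=O)[N-:6]1`, with N4 as its middle atom, and `C[N:2]=[CH2:9]` supplies N2 and C9. The product `COC[C@H]1N(C)CN2C(=O)CCN12` holds two five-membered rings that share a nitrogen-nitrogen bond. As drawn, from left to right, this step is a 1,3-dipolar cycloaddition of an azomethine imine to an imine. The saddle point under discussion has the exo shape.

One saddle point can still be quoted as several barriers. How high does it stand above the starting materials? Which starting materials are meant: the two molecules apart, or the complex that they form? And how far does the figure move when other levels are applied to the same geometries?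

A first figure needs a convention: unless something else is named, an energy here is an electronic energy at ωB97M-V/def2-TZVP on geometries from B3LYP-D3(BJ)/def2-SVP in the gas phase and a barrier is counted from the separated molecules. The calculation gives the step a 15.5 kcal/mol barrier above the separated molecules, in electronic energy at ωB97M-V/def2-TZVP//B3LYP-D3(BJ)/def2-SVP in the gas phase.

The two partners also meet in a complex, a minimum at the reactant end of the path and a starting point of its own. The same saddle point carries a 21.5 kcal/mol barrier above the complex of the two partners, in electronic energy at ωB97M-V/def2-TZVP//B3LYP-D3(BJ)/def2-SVP in the gas phase. Where the geometries were optimised, counted from the complex of the two partners the barrier in electronic energy at B3LYP-D3(BJ)/def2-SVP in the gas phase is 8.2 kcal/mol higher than counted from the separated molecules. The depth of the complex is no sharp number here: in a double-zeta basis close partners borrow each other's basis functions, and that lowers both the complex and the transition state by a few kcal/mol against the separated molecules.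

The level of theory is the second variable. The geometries stay fixed from here on, and only the energy evaluated on them changes. With the saddle point and the minima on both sides kept as optimised at B3LYP-D3(BJ)/def2-SVP, the barrier in electronic energy above the separated molecules in the gas phase comes to 11.2 kcal/mol at B3LYP-D3(BJ)/def2-SVP, 16.7 kcal/mol at B3LYP-D3(BJ)/def2-TZVP, 16.6 kcal/mol at M06-2X/def2-TZVP, 12.5 kcal/mol at ωB97X-D/def2-SVP and 15.5 kcal/mol at ωB97M-V/def2-TZVP. Read as a shift, going from B3LYP-D3(BJ)/def2-SVP to B3LYP-D3(BJ)/def2-TZVP//B3LYP-D3(BJ)/def2-SVP, in electronic energy in the gas phase, raises the barrier, counted from the separated molecules, by 5.5 kcal/mol. Next, going from B3LYP-D3(BJ)/def2-SVP to M06-2X/def2-TZVP//B3LYP-D3(BJ)/def2-SVP, in electronic energy in the gas phase, raises the barrier, counted from the separated molecules, by 5.4 kcal/mol. Then, going from B3LYP-D3(BJ)/def2-SVP to ωB97X-D/def2-SVP//B3LYP-D3(BJ)/def2-SVP, in electronic energy in the gas phase, raises the barrier, counted from the separated molecules, by 1.3 kcal/mol.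

That leaves where the step leads, from the two partners to the product with its two rings. The path shows a reaction energy of -22.6 kcal/mol between the minima at the two ends of the path, in electronic energy at B3LYP-D3(BJ)/def2-SVP in the gas phase. The step has a reaction energy of -25.9 kcal/mol between the minima at the two ends of the path, in electronic energy at ωB97M-V/def2-TZVP//B3LYP-D3(BJ)/def2-SVP in the gas phase.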